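In `COC(=O)C[N-:3]/[N+:1](C)=[N:6]/C`, N3 carries a formal negative charge and a methylene end that leads on to the methyl ester group, N1 carries a formal positive charge and a methyl group, and N6 carries a second methyl group. In `FC(F)(F)[C:4]#[CH:5]`, C4 bears the trifluoromethyl group and C5 a single hydrogen, with a triple bond between these two carbons. The drawn product is `COC(=O)C[N:3]1[N:1](C)[N:6](C)[CH:5]=[C:4]1C(F)(F)F`. Two bonds form, N6-C5 and N3-C4. The product holds a five-membered ring of three nitrogens and two carbons. The step drawn here, read from left to right, is a 1,3-dipolar cycloaddition of an azimine to an alkyne.

From the structures one would expect N3 to be a strong nucleophile. The ester group, one carbon removed, should temper that charge only weakly. The forecaster reasoned that the trifluoromethyl group would lower the acceptor orbital of the alkyne. That orbital match should keep the barrier below those of unactivated partners. The forecaster expected an exothermic step, with two new sigma bonds replacing two pi bonds. It reasoned that the charge separation of the reactant would be quenched as well.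

Energies are given in electronic energy at ωB97M-V/def2-TZVP//B3LYP-D3(BJ)/def2-SVP in the gas phase, unless something else is named, and a barrier is counted from the separated molecules. The climb to the saddle point comes out as a barrier of 21.3 kcal/mol in electronic energy above the separated molecules at ωB97M-V/def2-TZVP//B3LYP-D3(BJ)/def2-SVP in the gas phase. The blind forecast of 13.0 kcal/mol for the barrier in electronic energy above the separated molecules at ωB97M-V/def2-TZVP//B3LYP-D3(BJ)/def2-SVP in the gas phase lies 8.3 kcal/mol under the calculated value.

That figure is bare electronic energy, and the kinds of energy built on it can be taken in turn. The first correction gives a barrier of 22.1 kcal/mol in electronic energy with zero-point energy above the separated molecules at ωB97M-V/def2-TZVP//B3LYP-D3(BJ)/def2-SVP in the gas phase. Next comes a barrier of 21.6 kcal/mol in enthalpy above the separated molecules at ωB97M-V/def2-TZVP//B3LYP-D3(BJ)/def2-SVP in the gas phase. The step to free energy brings a barrier of 34.9 kcal/mol in free energy (harmonic, 1 atm) above the separated molecules at ωB97M-V/def2-TZVP//B3LYP-D3(BJ)/def2-SVP in the gas phase. The treatment of low modes after Grimme gives each vibration an entropy between that of a harmonic oscillator and that of a free rotor, closer to the rotor the softer the vibration, while zero-point energy and enthalpy stay harmonic. This treatment gives a barrier of 35.7 kcal/mol in free energy (low modes after Grimme, 1 atm) above the separated molecules at ωB97M-V/def2-TZVP//B3LYP-D3(BJ)/def2-SVP in the gas phase. A change of standard state then brings a barrier of 33.0 kcal/mol in free energy (harmonic, 1 M) above the separated molecules at ωB97M-V/def2-TZVP//B3LYP-D3(BJ)/def2-SVP in the gas phase. Its counterpart is a barrier of 33.8 kcal/mol in free energy (low modes after Grimme, 1 M) above the separated molecules at ωB97M-V/def2-TZVP//B3LYP-D3(BJ)/def2-SVP in the gas phase.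

The count can also start from the complex that the two molecules form, the minimum at the reactant end of the path. That zero gives a barrier of 15.7 kcal/mol in electronic energy above the complex of the two partners at ωB97M-V/def2-TZVP//B3LYP-D3(BJ)/def2-SVP in the gas phase. In free energy, the same climb stands at a barrier of 18.3 kcal/mol in free energy (harmonic, 1 M) above the complex of the two partners at ωB97M-V/def2-TZVP//B3LYP-D3(BJ)/def2-SVP in the gas phase.

The step has a -65.0 kcal/mol reaction energy in electronic energy between the minima at the two ends of the path at ωB97M-V/def2-TZVP//B3LYP-D3(BJ)/def2-SVP in the gas phase. A second level gives a -62.4 kcal/mol reaction energy in electronic energy between the minima at the two ends of the path at B3LYP-D3(BJ)/def2-SVP in the gas phase. A third figure is a -59.6 kcal/mol reaction energy in electronic energy between the separate, relaxed molecules of the two sides at ωB97M-V/def2-TZVP//B3LYP-D3(BJ)/def2-SVP in the gas phase. The blind forecast of -52.0 kcal/mol for the reaction energy in electronic energy between the separate, relaxed molecules of the two sides at ωB97M-V/def2-TZVP//B3LYP-D3(BJ)/def2-SVP in the gas phase lies 7.6 kcal/mol over the calculated value.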